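`O=[C:7]([N:8]=[N+:2]=[N-:1])[c:4]1cc(F)cc(F)c1`

Three bonds have to be made or broken today, C4-N8, C4-C7 and N8-N2, and you can find every one of them in this reaction: `O=[C:7]([N:8]=[N+:2]=[N-:1])[c:4]1cc(F)cc(F)c1>>[N:1]#[N:2].O=[C:7]=[N:8][c:4]1cc(F)cc(F)c1`. The step drawn here, read from left to right, is a Curtius rearrangement.

Start on the left. What is the molecule there? It is a single species, the acyl azide `[N-]=[N+]=NC(=O)c1cc(F)cc(F)c1`. And on the right? Two molecules stand there: dinitrogen, `N#N`, and the aryl isocyanate `O=C=Nc1cc(F)cc(F)c1`. So one molecule goes in and two come out.

Now walk through the labels. In the reactant, C4 is a carbon of the benzene ring, and it is bonded to the carbonyl carbon C7. Besides C4, C7 carries the carbonyl oxygen and N8. N8 is the inner end of the azide chain: it is joined to N2, and N2 is joined to the terminal N1. As drawn, N2 carries a formal positive charge and N1 a formal negative charge.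

Which bond is new? One: C4-N8 forms. The ring carbon C4 ends up on nitrogen. Which bonds go? Two: C4-C7 breaks, and N8-N2 breaks. The break at N8-N2 frees N2 and N1 as dinitrogen.

Two further bonds stay in place and change their order. C7-N8 rises to a double bond, and N2-N1 rises to a triple bond. Look at C7 on the right: it has given up C4, it keeps its oxygen, and it is double-bonded to both oxygen and N8.

What does this step bear at the reacting atoms? C4 is a member of a six-membered aromatic carbon ring, so the group that changes partner is a difluorophenyl group. Where are the two fluorine atoms? Each stands on a ring carbon meta to C4, and a ring carbon bearing hydrogen lies between them. The two ring carbons next to C4 each bear hydrogen, so no fluorine stands directly beside the reacting carbon. And the other reacting atoms? C7 bears the carbonyl oxygen, and N8, N2 and N1 carry no substituent at all beyond the atoms already named.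

At B3LYP-D3(BJ)/def2-SVP in the gas phase: electronic energies, counted from the minimum at the reactant end of the path; a bond's progress is the share made of its change in Wiberg bond order between the path's two ends. The step has a barrier of 41.3 kcal/mol and a reaction energy of -46.7 kcal/mol. The saddle point in numbers: C4-N8 2.11 Å (bond order 0.18), C4-C7 1.56 Å (bond order 0.79) and N8-N2 1.78 Å (bond order 0.50). At the saddle point the three forming and breaking bonds have come 35% of their way on the mean; its class, 165 steps computed alike, has a median of 35%, with eight of ten from 33% to 36%: this step lies at that median. Of these steps the half with a reaction energy of -47.7 kcal/mol or under has its saddle points at a median of 35%, the other half at 35%: within a point of each other: in this class the two halves do not part; this step is of the less downhill half. Its class beside two others computed alike, in the order of their median reaction energies; each gives that median and the median of how far the bonds have come at the saddle points: this step's class, 165 steps: -47.7 kcal/mol, 35%; a 1,3-dipolar cycloaddition of a sulfine (a thiocarbonyl oxide) to an alkene, 299 steps: -30.6 kcal/mol, 37%; a [2+2] cycloreversion of a beta-lactone to a ketene and a carbonyl compound, 143 steps: +25.4 kcal/mol, 62%. On a next step of this step's class allow for 2 points to either side of the class's median: eight of ten or more of its steps lie within that. B3LYP-D3(BJ)/def2-SVP puts this step's barrier too high: on the same geometries ωB97M-V/def2-TZVP gives 32.0 kcal/mol. For steps of this kind ωB97M-V/def2-TZVP puts the reaction energy about 8 kcal/mol lower than B3LYP-D3(BJ)/def2-SVP does, which would make it about -55 kcal/mol for this step. At ωB97M-V/def2-TZVP the median reaction energy for this step's class would be about -56 kcal/mol in place of -47.7 kcal/mol. At ωB97M-V/def2-TZVP the median reaction energy for the 1,3-dipolar cycloaddition of a sulfine to an alkene would be about -27 kcal/mol in place of -30.6 kcal/mol.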